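The bonds to make and break are read from the labels of `C/[N:5]=[C:9](C)\[C:2](O)=[C:4](/C)N>>C[N:5]1[C:9](C)=[C:2](O)[C:4]1(C)N`. The steps of its class are taken from two public data sets and computed anew: those in which the same pattern of bonds between the same elements forms, breaks and changes in order. Of the four bonds that change here, C4-N5 is the one to make, and it joins two atoms that share no bond in the reactant. No bond has to break outright: the other three stay between the same atoms and change their order. The reactant is an open chain of four atoms, N5, C9, C2 and C4, with double bonds at C9-N5 and C2-C4 and a single bond, C2-C9, between them. N5, at one end of the chain, carries a methyl group and no hydrogen. C9 carries a methyl group, and C2 carries a hydroxyl group. C4, at the other end, carries a methyl group and an amino group. The hydroxyl and amino groups keep their hydrogens in the drawn product, so no hydrogen changes places. One molecule goes in, one comes out, and the two are isomers. In the product, C4-N5 closes a four-membered ring of N5, C9, C2 and C4. C2-C4 drops to a single bond, C2-C9 rises to a double bond, and C9-N5 drops to a single bond. C4 now bears four different groups on four single bonds, and the product is drawn with no mark for its configuration. N5 now bears three carbons, and the one double bond of the ring carries the hydroxyl group and a methyl group. Geometries from B3LYP-D3(BJ)/def2-SVP; on them electronic energies in the gas phase, barriers from the minimum at the reactant end of the path. 48.8 kcal/mol at M06-2X/def2-TZVP, 46.8 kcal/mol at ωB97M-V/def2-TZVP: this step's barrier moves by -2.0 kcal/mol between the two. The class's own record, 261 steps computed alike: a median move of -1.6 kcal/mol, eight of ten from -2.2 kcal/mol to -1.2 kcal/mol: this step lies inside that span. What to allow for on a next step of this class computed alike: 0.6 kcal/mol around the barrier at M06-2X/def2-TZVP with the class's median added, as in eight of ten or more of these steps. On this step itself 48.8 kcal/mol with the median added gives 47.2 kcal/mol, 0.4 kcal/mol from the 46.8 kcal/mol at ωB97M-V/def2-TZVP: within that allowance; taken as it is, the barrier at M06-2X/def2-TZVP misses that at ωB97M-V/def2-TZVP by 2.0 kcal/mol; this step is itself among the 261 steps counted.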